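Question: for the ring closure `[CH:5]#[N+:2][NH-:6].C1CC1[CH:8]=[CH2:3]>>C1CC1[C@@H:8]1[NH:6][N:2]=[CH:5][CH2:3]1`, how does the computed barrier differ among the levels applied to the optimised structures?

Answer. The structures come first. In `[CH:5]#[N+:2][NH-:6]` three heavy atoms stand in a chain: C5 carries one hydrogen, the middle atom N2 carries the formal positive charge, and N6 carries one hydrogen and the formal negative charge. In `C1CC1[CH:8]=[CH2:3]` the alkene carbon C8 bears a cyclopropyl group and one hydrogen, while C3 is a plain methylene end. The product `C1CC1[C@@H:8]1[NH:6][N:2]=[CH:5][CH2:3]1` keeps the cyclopropyl ring untouched on C8, which is now a stereocentre bonded to N6.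

Two bonds form: C5-C3 is a new bond, and N6-C8 is a new bond. As drawn, C5-N2 goes from triple to double, and C3-C8 drops to a single bond. At the saddle point the reacting atoms C5, N2, N6, C8 and C3 form a ring of five atoms. The saddle point and the minima on both sides were optimised at B3LYP-D3(BJ)/def2-SVP in the gas phase; every other level is a single point on those structures.

What is open? Which way does the barrier shift when the basis set is exchanged, which way with ωB97M-V, what does the dispersion term contribute, and how high is the barrier at each level?

On the convention: what follows is electronic energy at B3LYP-D3(BJ)/def2-SVP in the gas phase wherever nothing else is named, with each barrier counted from the separated molecules.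

The shifts come before the barriers. For the dispersion term, at B3LYP-D3(BJ)/def2-SVP, in electronic energy, the D3(BJ) dispersion term lowers the barrier, counted from the separated molecules, by 5.4 kcal/mol. With the other basis set, going from B3LYP-D3(BJ)/def2-SVP to B3LYP-D3(BJ)/6-31G(d)//B3LYP-D3(BJ)/def2-SVP, in electronic energy in the gas phase, lowers the barrier, counted from the separated molecules, by 1.3 kcal/mol. For the remaining level, going from B3LYP-D3(BJ)/def2-SVP to ωB97M-V/def2-TZVP//B3LYP-D3(BJ)/def2-SVP, in electronic energy in the gas phase, raises the barrier, counted from the separated molecules, by 3.6 kcal/mol.

Now the barriers themselves, beginning with the level of the geometry, where the calculation finds a 4.6 kcal/mol barrier in electronic energy above the separated molecules at B3LYP-D3(BJ)/def2-SVP in the gas phase. With the dispersion term left out, the saddle point stands at a 10.1 kcal/mol barrier in electronic energy above the separated molecules at B3LYP/def2-SVP//B3LYP-D3(BJ)/def2-SVP in the gas phase. The exchanged basis set yields a 3.4 kcal/mol barrier in electronic energy above the separated molecules at B3LYP-D3(BJ)/6-31G(d)//B3LYP-D3(BJ)/def2-SVP in the gas phase. The remaining single point comes out as an 8.2 kcal/mol barrier in electronic energy above the separated molecules at ωB97M-V/def2-TZVP//B3LYP-D3(BJ)/def2-SVP in the gas phase.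

How do the reaction energies compare, taken in the same order? The level of the geometry has a -63.2 kcal/mol reaction energy in electronic energy between the separate, relaxed molecules of the two sides at B3LYP-D3(BJ)/def2-SVP in the gas phase. Next stands a -57.8 kcal/mol reaction energy in electronic energy between the separate, relaxed molecules of the two sides at B3LYP/def2-SVP//B3LYP-D3(BJ)/def2-SVP in the gas phase. Then comes a -65.4 kcal/mol reaction energy in electronic energy between the separate, relaxed molecules of the two sides at B3LYP-D3(BJ)/6-31G(d)//B3LYP-D3(BJ)/def2-SVP in the gas phase. The series closes with a -68.6 kcal/mol reaction energy in electronic energy between the separate, relaxed molecules of the two sides at ωB97M-V/def2-TZVP//B3LYP-D3(BJ)/def2-SVP in the gas phase.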